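Student: I was given this reaction. What happens along it, and how high is its barrier?

Tutor: Take it slowly and start with the drawing: `FC(F)[CH2:3][OH:9].Fc1ccc(C[CH:1]=[O:5])cc1>>FC(F)[CH:3]=[O:9].Fc1ccc(C[CH2:1][OH:5])cc1`. Look at what sits on the reacting atoms. C3 carries the difluoromethyl group, the oxygen O9 with its H9, then H3 and a second hydrogen. C1 carries a double bond to O5, one hydrogen, and a methylene group that leads to a benzene ring with a fluorine para to that group. To get from left to right, H3 must leave C3 and go to C1, and H9 must leave O9 and go to O5. So H3-C1 and H9-O5 form, and H3-C3 and O9-H9 break. C3-O9 rises to a double bond and C1-O5 drops to a single bond. The step drawn here, read from left to right, is an uncatalysed transfer of two hydrogens from an alcohol to a carbonyl group.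

Before any number, consider what a forecaster made of these structures. The forecaster reasoned that the difluoromethyl group should make C3 a reluctant giver of H3. It reasoned that the new carbonyl at C3 would be unstable, so that the exchange should run uphill. It judged that the carbonyl at C1 would be only weakly activated. The forecaster concluded that the barrier should be hard to pass for an uncatalysed step. It expected a late transition state, close to the product geometry. For H9, the forecaster reasoned that the fluorinated alcohol should be comparatively acidic, and that O9-H9 should begin to stretch before H9-O5 forms. The forecaster expected one continuous stage for the whole path.

Now follow the path itself. For the numbers ahead, the level is B3LYP-D3(BJ)/def2-SVP in the gas phase, the energies are given in electronic energy and a barrier is counted from the complex of the two partners, unless something else is named. Charges are IAO charges and bond orders are Wiberg bond orders in the IAO basis.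

Look first at H3 between C3 and C1, and at H9 between O9 and O5. At 23% of the stretch of the path in which the bonds change, the electronic energy at B3LYP-D3(BJ)/def2-SVP in the gas phase is 18.6 kcal/mol above the complex of the two partners, with H3-C1 at 1.70 Å (bond order 0.10), H9-O5 at 1.46 Å (0.17), H3-C3 at 1.12 Å (0.82), O9-H9 at 0.99 Å (0.70).

Where does the transition state lie? The transition state comes at 44% of the stretch of the path in which the bonds change. On the character of that saddle, the blind forecast that the transition state would be late does not hold: at the transition state the four forming and breaking bonds stand, on average, at 53% of their change in bond order; under 40% counts as early and over 60% as late, so it is central; the per cent of the stretch measures something else, the place on the way.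

How high is it? The calculation gives a barrier that comes to 39.3 kcal/mol in electronic energy above the complex of the two partners at ωB97M-V/def2-TZVP//B3LYP-D3(BJ)/def2-SVP in the gas phase. The path's own figure is a barrier that comes to 33.4 kcal/mol in electronic energy above the complex of the two partners at B3LYP-D3(BJ)/def2-SVP in the gas phase. The blind forecast of 38.0 kcal/mol for the barrier in electronic energy above the complex of the two partners at B3LYP-D3(BJ)/def2-SVP in the gas phase proved 4.6 kcal/mol too high.

Do the bonds change together or one after the other? Along the path H9-O5 and H3-C1 change together. As for H9 itself, the blind forecast that O9-H9 would change before H9-O5 along the path stays open: the calculation does not settle it.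

Now look again at H3 and H9. At 74% of the stretch of the path in which the bonds change, the electronic energy at B3LYP-D3(BJ)/def2-SVP in the gas phase is 22.1 kcal/mol above the complex of the two partners, with H3-C1 at 1.12 Å (bond order 0.84), H9-O5 at 0.98 Å (0.75), H3-C3 at 1.77 Å (0.10), O9-H9 at 1.60 Å (0.12). The path goes on beyond the point at 74% of that stretch: the energy there is still 9.0 kcal/mol above the minimum at the product end of the path. The step comes with a 13.1 kcal/mol reaction energy in electronic energy between the minima at the two ends of the path at B3LYP-D3(BJ)/def2-SVP in the gas phase. The blind forecast that the path would run in one stage holds: the path runs in one stage.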